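Start with what sits on the reacting atoms. In the ketene `CO[C:1](C)=[C:2]=O`, C1 carries a methyl group and a methoxy group, and a double bond joins it to C2. C2 in turn carries the ketene oxygen, drawn with a second double bond. In the aldehyde `CCC[CH:9]=[O:4]`, C9 carries a propyl chain and one hydrogen, and a double bond joins it to O4. The drawn product `CCC[C@H:9]1[O:4][C:2](=O)[C@@:1]1(C)OC` has a four-membered ring with one oxygen in it, and a carbonyl group sits on that ring. C1 keeps its methyl and methoxy groups there, and C9 keeps its propyl chain. Two bonds form, C1-C9 and C2-O4. C1-C2 drops to a single bond, and C9-O4 drops to a single bond.

The forecaster reasoned that C2 would be the electrophilic site of the ketene and that O4 would be the nucleophilic end of the aldehyde. From the structures one would then expect C2-O4 to change before C1-C9. The forecaster reasoned that this contact would build up negative charge on C1 and positive charge on C9. The methoxy group on C1 should help carry that charge. One would expect a path in two stages, the oxygen contact and then the closing of the ring. The forecaster expected a central transition state, placed where the carbon-carbon bond begins to form. The forecaster judged the height of the barrier from the two neutral partners and from a four-membered ring closing with no catalyst.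

Now to the calculation. What follows is electronic energy at B3LYP-D3(BJ)/def2-SVP in the gas phase wherever nothing else is named, with each barrier counted from the complex of the two partners. Charges are IAO charges and bond orders are Wiberg bond orders in the IAO basis.

Where on the path does the top of the barrier stand? The transition state comes at 21% of the stretch of the path in which the bonds change. And how high is it? The calculation gives a 17.2 kcal/mol barrier in electronic energy above the complex of the two partners at B3LYP-D3(BJ)/def2-SVP in the gas phase. Right beside it stands a 20.3 kcal/mol barrier in electronic energy above the complex of the two partners at ωB97M-V/def2-TZVP//B3LYP-D3(BJ)/def2-SVP in the gas phase. The blind forecast of 31.0 kcal/mol for the barrier in electronic energy above the complex of the two partners at B3LYP-D3(BJ)/def2-SVP in the gas phase lies 13.8 kcal/mol over the calculated value.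

Take the two new bonds next, and ask how long each one is and what bond order it carries. 25% into the stretch of the path in which the bonds change, the electronic energy at B3LYP-D3(BJ)/def2-SVP in the gas phase stands at 16.5 kcal/mol above the complex of the two partners; C1-C9 is 2.40 Å long (bond order 0.26), C2-O4 is 1.79 Å long (0.45). On the place of the saddle point, the blind forecast that the transition state would be central does not hold: judged by how far the bond changes have come, the transition state is early.

Now go to the far end of the stretch, where the ring is closed. 100% into the stretch of the path in which the bonds change, the electronic energy at B3LYP-D3(BJ)/def2-SVP in the gas phase stands at 23.7 kcal/mol below the complex of the two partners; C1-C9 is 1.60 Å long (bond order 0.89), C2-O4 is 1.38 Å long (1.01).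

The shape of the whole path comes next. The blind forecast that the path would run in two stages does not hold: the path has a single stage.

Do C2-O4 and C1-C9 change together or one after the other? C2-O4 reaches half of its change at 28% of the stretch of the path in which the bonds change, and C1-C9 reaches half of its change at 40% of that stretch. The blind forecast that C2-O4 would change before C1-C9 along the path has the numbers leaning for it: they put C2-O4 ahead, though not by enough on every measure for a firm call.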